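`N#C[C:8](=[CH2:5])[CH2:7][O:9][S@:4](=O)c1ccccc1`

Five atoms make up the ring in which the bonds change at the transition state, S4, O9, C7, C8 and C5, and the step runs `N#C[C:8](=[CH2:5])[CH2:7][O:9][S@:4](=O)c1ccccc1>>N#C[C:8]([CH2:5][S:4](=O)(c1ccccc1)=[O:9])=[CH2:7]`. The step drawn here, read from left to right, is a [2,3] rearrangement of an allyl sulfinate to an allyl sulfone. In the reactant, S4 carries the phenyl ring and a terminal oxygen as well as O9; O9 is joined to the methylene carbon C7, C7 is joined to C8, C8 bears the cyano group, and C8 is drawn double to the methylene end C5. Reading across to the product, the new bond C5-S4 forms and C7-O9 breaks. Within the ring, C5-C8 drops to a single bond and C8-C7 rises to a double bond, while O9-S4 gains double-bond character. The cyano group stays on C8. The sulfur has thus passed from the oxygen on C7 to the other end of the three-carbon unit.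

The height of one saddle point can be quoted as several numbers, all correct, so each number needs its kind of energy, its zero, its level and its medium. How high does this saddle point stand over the reactant? How far does that number move when the geometries stay and the level of theory changes? What does a surrounding solvent do to it? And where does the step end, relative to its start?

Energies are given in electronic energy at ωB97M-V/def2-TZVP//B3LYP-D3(BJ)/def2-SVP in the gas phase and a barrier is counted from the reactant at its lowest located minimum, unless something else is named. For this step the calculation gives a 37.9 kcal/mol barrier in electronic energy above the reactant at its lowest located minimum at ωB97M-V/def2-TZVP//B3LYP-D3(BJ)/def2-SVP in the gas phase. Now the geometries stay fixed and only the method for the energy is exchanged. With the saddle point and the minima on both sides kept as optimised at B3LYP-D3(BJ)/def2-SVP, the barrier in electronic energy above the reactant at its lowest located minimum in the gas phase comes to 38.0 kcal/mol at B3LYP-D3(BJ)/def2-SVP, 31.7 kcal/mol at B3LYP-D3(BJ)/def2-TZVP, 37.8 kcal/mol at PBE0-D3(BJ)/def2-SVP, 43.3 kcal/mol at ωB97X-D/def2-SVP and 37.9 kcal/mol at ωB97M-V/def2-TZVP. Each of these values can be held against the level that produced the geometries. Staying with the functional and changing the basis set, set against B3LYP-D3(BJ)/def2-SVP, B3LYP-D3(BJ)/def2-TZVP//B3LYP-D3(BJ)/def2-SVP lowers the barrier, counted from the reactant at its lowest located minimum, by 6.3 kcal/mol; both barriers are in electronic energy in the gas phase. With the basis set kept and the functional exchanged, set against B3LYP-D3(BJ)/def2-SVP, PBE0-D3(BJ)/def2-SVP//B3LYP-D3(BJ)/def2-SVP moves the barrier, counted from the reactant at its lowest located minimum, by 0.2 kcal/mol: the two values count as about the same; both barriers are in electronic energy in the gas phase. In the third comparison, set against B3LYP-D3(BJ)/def2-SVP, ωB97X-D/def2-SVP//B3LYP-D3(BJ)/def2-SVP raises the barrier, counted from the reactant at its lowest located minimum, by 5.3 kcal/mol; both barriers are in electronic energy in the gas phase.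

The medium comes last, with two solvents, each in two continuum models. With the first of them, the barrier, counted from the reactant at its lowest located minimum, falls by 5.1 kcal/mol on the way from the gas phase into a conductor-like polarizable continuum model of acetonitrile, at B3LYP-D3(BJ)/def2-SVP, in electronic energy. With the second model of that solvent, the barrier, counted from the reactant at its lowest located minimum, falls by 4.9 kcal/mol on the way from the gas phase into the SMD (solvation model based on density) continuum model of acetonitrile, at B3LYP-D3(BJ)/def2-SVP, in electronic energy. For the other solvent, the barrier, counted from the reactant at its lowest located minimum, falls by 2.6 kcal/mol on the way from the gas phase into a conductor-like polarizable continuum model of toluene, at B3LYP-D3(BJ)/def2-SVP, in electronic energy. With its second model, the barrier, counted from the reactant at its lowest located minimum, falls by 2.0 kcal/mol on the way from the gas phase into the SMD (solvation model based on density) continuum model of toluene, at B3LYP-D3(BJ)/def2-SVP, in electronic energy.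

What remains is where the path leads, the gap between its two end minima. The step has a 2.4 kcal/mol reaction energy in electronic energy between the minima at the two ends of the path at B3LYP-D3(BJ)/def2-SVP in the gas phase. The same step has a -11.7 kcal/mol reaction energy in electronic energy between the minima at the two ends of the path at ωB97M-V/def2-TZVP//B3LYP-D3(BJ)/def2-SVP in the gas phase.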